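In the step `C[Si](C)(C)[C@:4]1(C)[C:9](C)=[CH:5][C:8]1=O>>C[Si](C)(C)/[C:4](C)=[C:9](\C)[CH:5]=[C:8]=O`, the bond that has to be broken is C8-C4, and the bonds that have to be made are the double bonds C8-C5 and C9-C4, while the double bond C5-C9 drops to a single bond. As drawn, from left to right, this step is an electrocyclic ring opening of a cyclobutenone to a vinylketene. The reactant is the cyclobutenone, its four-membered ring built from C4, C9, C5 and C8. C8 is the carbonyl carbon: it bears the oxygen by a double bond, and its two ring neighbours are C5 and C4. C5 bears one hydrogen and is joined by its double bond to C9, which bears a methyl group. C4 is the one saturated ring atom and a stereocentre: besides its ring bonds to C8 and C9, it carries a methyl group and a trimethylsilyl group, bonded through silicon. The silicon atom therefore stands directly on one end of the bond that breaks, and the other end of that bond is the carbonyl carbon. The product is an open chain, the vinylketene. C8 is now the central carbon of a ketene unit, doubly bonded to both C5 and the oxygen, and C5 still bears its hydrogen. C4 is now an alkene carbon, and it has lost its stereocentre. The new double bond between C4 and C9 is drawn with a defined geometry: the trimethylsilyl group on C4 stands cis to the methyl group on C9, and the methyl group on C4 stands cis to C5.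
Gas phase, electronic energies, barriers from the reactant at its lowest located minimum; the geometries come from B3LYP-D3(BJ)/def2-SVP. At B3LYP-D3(BJ)/def2-SVP this step's barrier is 30.7 kcal/mol, at ωB97M-V/def2-TZVP 34.1 kcal/mol: a move by +3.4 kcal/mol. Over 578 steps of the class, computed alike, that change has a median of +3.4 kcal/mol; its middle eight tenths run from +2.4 kcal/mol to +4.4 kcal/mol: this step lies inside that span. Add the class's median to a barrier at B3LYP-D3(BJ)/def2-SVP: in eight of ten or more of these steps the sum lay within 1.0 kcal/mol of the barrier at ωB97M-V/def2-TZVP; on a next step of the class allow for as much. For this step the sum is 34.1 kcal/mol and the barrier at ωB97M-V/def2-TZVP 34.1 kcal/mol: 0.0 kcal/mol apart, within the allowance.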